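`c1ccc([C:7]#[N+:4][CH2-:8])cc1.Fc1cccc([C:1]#[CH:6])c1`

Student: How do I walk through this reaction in my head, from the two starting molecules to the ring?

Tutor: Start with the bonds that have to be made and broken. Two bonds form, C7-C6 and C8-C1, and each joins a carbon of one molecule to a carbon of the other. As drawn, no bond breaks outright; each of the two triple bonds gives up one of its three bonds. Here is the whole reaction: `c1ccc([C:7]#[N+:4][CH2-:8])cc1.Fc1cccc([C:1]#[CH:6])c1>>Fc1cccc([C:1]2=[CH:6][C:7](c3ccccc3)=[N:4][CH2:8]2)c1`.

Take the two molecules one at a time. In `c1ccc([C:7]#[N+:4][CH2-:8])cc1`, C7 carries the unsubstituted phenyl ring and is joined by a triple bond to N4, which bears a positive formal charge. N4 is joined in turn to C8, a methylene end with a negative formal charge. In `Fc1cccc([C:1]#[CH:6])c1`, C1 carries the fluorinated ring, C6 carries the one hydrogen of the alkyne, and a triple bond joins the two.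

Now read the other side, `Fc1cccc([C:1]2=[CH:6][C:7](c3ccccc3)=[N:4][CH2:8]2)c1`. C1 is bonded to C8, C6 is bonded to C7, and a double bond joins C1 and C6. N4 stands between C7 and C8, with a double bond to C7 and no formal charge as drawn. C6 keeps its hydrogen, C7 its phenyl ring and C1 its fluorinated ring. The product holds a five-membered ring.

As drawn, from left to right, this step is a 1,3-dipolar cycloaddition of a nitrile ylide to an alkyne.

For the numbers ahead, the level is B3LYP-D3(BJ)/def2-SVP in the gas phase and the energies are given in electronic energy, unless something else is named; a barrier is counted from the complex of the two partners. As for the bonds, charges are IAO charges and bond orders are Wiberg bond orders in the IAO basis.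

Now put a ruler between C7 and C6, and between C8 and C1: at 25% of the stretch of the path in which the bonds change the electronic energy at B3LYP-D3(BJ)/def2-SVP in the gas phase is 8.6 kcal/mol above the complex of the two partners, with C7-C6 at 2.37 Å (bond order 0.21), C8-C1 at 2.71 Å (0.13).

Where does the transition state lie? The transition state comes at 28% of the stretch of the path in which the bonds change.

And how high does it stand? The climb comes out as a barrier of 8.7 kcal/mol in electronic energy above the complex of the two partners at B3LYP-D3(BJ)/def2-SVP in the gas phase. Beside it stands a barrier of 11.4 kcal/mol in electronic energy above the complex of the two partners at ωB97M-V/def2-TZVP//B3LYP-D3(BJ)/def2-SVP in the gas phase.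

How far have the bond changes come at that saddle point? Judged by how far the bond changes have come at the transition state, 18% on average (under 40% early, over 60% late), the transition state is early; the per cent of the stretch says where it lies on the way, which is another measure.

Along the path the bonds change in one stage.

Now take C7 with C6 and C8 with C1 again: at 97% of the stretch of the path in which the bonds change the electronic energy at B3LYP-D3(BJ)/def2-SVP in the gas phase is 63.0 kcal/mol below the complex of the two partners, with C7-C6 at 1.62 Å (bond order 1.02), C8-C1 at 1.61 Å (0.95).

At 97% of that stretch the path is not yet at its end: the energy there lies 26.8 kcal/mol above the minimum at the product end of the path. For the whole step the calculation gives a reaction energy in electronic energy between the minima at the two ends of the path at B3LYP-D3(BJ)/def2-SVP in the gas phase that comes to -89.8 kcal/mol.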